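`C=C[CH2:2][CH2:1][O:4][C:6](SC)=[S:3]`

Let me list the bonds. H2-S3 forms. H2-C2 breaks. C1-O4 breaks. That is the bookkeeping I read off `C=C[CH2:2][CH2:1][O:4][C:6](SC)=[S:3]>>C=C[CH:2]=[CH2:1].CS[C:6](=[O:4])[SH:3]`.

Now the starting molecule, `C=C[CH2:2][CH2:1][O:4][C:6](SC)=[S:3]`. C1 is a methylene carbon bonded to O4. O4 is bonded to C6. C6 carries a methylthio group and a double bond to S3. C2 sits next to C1, carries H2, and is joined to a vinyl group on its other side.

I trace the loop of reacting atoms: H2, C2, C1, O4, C6, S3, and back to H2. The reacting atoms form a ring of six atoms at the transition state. I commit to that ring and move on.

What do the products ask for? In `C=C[CH:2]=[CH2:1]` the C2-C1 bond rises to a double bond. That new double bond stands beside the vinyl group already there. In `CS[C:6](=[O:4])[SH:3]` the O4-C6 bond rises to a double bond. The C6-S3 bond drops to a single bond. S3 now carries the former H2.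

So three sigma changes and three changes of bond order run around one ring. My open questions are these. Is there one stage along the path or are there several? Where does the transition state lie? At the transition state, how far has C1-O4 come compared with H2-C2? How high is the climb?

I need conventions before I read anything. On terms, by bond order is meant the Wiberg bond order in the IAO basis, by charge the IAO charge. On energies, energies are given in electronic energy at B3LYP-D3(BJ)/def2-SVP in the gas phase, unless something else is named, and a barrier is counted from the minimum at the reactant end of the path.

I take the question of stages at once. The path runs in one stage. Good, I have a single summit to look for.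

Now I walk in from the reactant end and stop in the middle of the stretch. There I look at three things: the distance from H2 to S3, the grip of C2 on H2, and the link between C1 and O4. The calculation finds that 50% into the stretch of the path in which the bonds change, the electronic energy at B3LYP-D3(BJ)/def2-SVP in the gas phase stands at 37.7 kcal/mol above the minimum at the reactant end of the path; H2-S3 is 1.83 Å long (bond order 0.28), H2-C2 is 1.21 Å long (0.60), C1-O4 is 1.95 Å long (0.45).

Where is the summit relative to that stop? According to the computed path, the transition state comes at 53% of the stretch of the path in which the bonds change. And as a verdict on its position, judged by how far the bond changes have come, the transition state is central.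

Next question: which of the two breaking bonds has come further at the summit? In the optimised saddle point, at the transition state, C1-O4 is further along than H2-C2. I add the markers for each of those two bonds: C1-O4 is half changed at 50% of the stretch of the path in which the bonds change, and H2-C2 is half changed at 57% of that stretch. For the new bond to sulfur, H2-S3 is half changed at 58% of that stretch.

Now the height. The summit of this path means a 37.9 kcal/mol barrier in electronic energy above the minimum at the reactant end of the path at B3LYP-D3(BJ)/def2-SVP in the gas phase. A second energy on the same geometry yields a 43.6 kcal/mol barrier in electronic energy above the minimum at the reactant end of the path at ωB97M-V/def2-TZVP//B3LYP-D3(BJ)/def2-SVP in the gas phase.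

One stop is left, near the product end. I want to see where H2 sits between C2 and S3 there, and what separates C1 from O4. On the far side of the summit, 97% into the stretch of the path in which the bonds change, the electronic energy at B3LYP-D3(BJ)/def2-SVP in the gas phase stands at 18.4 kcal/mol above the minimum at the reactant end of the path; H2-S3 is 1.36 Å long (bond order 0.91), H2-C2 is 1.95 Å long (0.05), C1-O4 is 2.26 Å long (0.06).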